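The drawing to start from is `O=c1o[cH:5][cH:7][cH:2][c:6]1F.c1coc([C:4]#[CH:9])n1>>O=C1O[C@@H:5]2[CH:7]=[CH:2][C@@:6]1(F)[CH:9]=[C:4]2c1ncco1`. The forecaster thought first of how different the two reacting ends of the ring would be. The step drawn here, read from left to right, is a Diels-Alder reaction of a 2-pyrone with an alkyne. Partner A is `O=c1o[cH:5][cH:7][cH:2][c:6]1F`, which bears C2, C5, C6 and C7, and partner B is `[CH:9]#[C:4]c1ncco1`, which bears C4 and C9.

What can be read off the drawing before any calculation? C6-C9 and C5-C4 are the two bonds that form. C5 is joined to the ring oxygen, and C6 bears the fluorine and stands next to the carbonyl carbon. On the alkyne, C4 bears the oxazole ring and C9 bears a hydrogen.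

What has to be known next is which new bond runs ahead, and a forecast can only argue that from the substituents. The forecaster reasoned that C5 would behave like an enol-ether carbon and mistook C6 for the electron-poor end, though conjugation with the carbonyl group makes C5 the electrophilic end of this diene. It expected the oxazole ring to withdraw electrons, which it wrongly thought would leave C9 as the nucleophilic end of the alkyne; such an acceptor makes C9 the electrophilic end. On the forecaster's premises, the natural pairing should then be C9 reaching for C6, with the C5-C4 bond trailing. C6-C9 should therefore be the shorter of the two at the saddle point, and neither bond should be fully formed.

How hard should the step be? The forecaster thought the ring would react sluggishly because its stabilisation must be given up. It reasoned that the alkyne would offer little polar acceleration. It assumed, probably wrongly, that the fluorine at the reacting end would resist pyramidalisation, which fluorine usually favours, and it expected only slight activation from the oxazole ring. Each of these should bear on the barrier above the complex of the two partners.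

And the position of the saddle point along the path? The forecaster reasoned that the forming bonds would still be long and the ring only partly bent, so the transition state should lie roughly midway.

Is there a saddle point for this step at all? The calculation locates one with a single imaginary frequency of 476i cm-1. In that mode, C6-C9 makes up 43% of the stretching of the two forming bonds in the imaginary mode.

What does C6-C9 still have to travel? The new bond comes to a C6-C9 distance of 1.52 Å at the product end of the path, against a C6-C9 distance of 2.22 Å at the transition state. The forecast of 2.18 Å for C6-C9 is 0.04 Å shorter than the calculated value and counts as a hit. For C5-C4 the pair is a C5-C4 distance of 1.53 Å at the product end of the path, against a C5-C4 distance of 2.22 Å at the transition state. The forecast of 2.32 Å for C5-C4 is 0.10 Å longer than the calculated value and counts as a hit.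

Distances leave open how much bonding is present, and that has to be counted. By bond order is meant the Wiberg bond order in the IAO basis, by charge the IAO charge, at B3LYP-D3(BJ)/def2-SVP. Counted that way, the new bonds stand at a C6-C9 bond order of 0.31 at the transition state and a C5-C4 bond order of 0.31. The two forming bonds have made 32% of their change in bond order on average, and at the transition state, C5-C4 and C6-C9 are about equally far along. The blind forecast that the transition state would be central does not hold: the transition state is early. As for the whole path, along the path C5-C4 and C6-C9 change together, and along the path the bonds change in one stage.

What remains is the cost. The level is ωB97M-V/def2-TZVP//B3LYP-D3(BJ)/def2-SVP in the gas phase and the energies are given in electronic energy, unless something else is named; a barrier is counted from the complex of the two partners. What does each partner pay at the saddle-point geometry? The electronic distortion energy of partner B at B3LYP-D3(BJ)/def2-SVP in the gas phase, 12.7 kcal/mol, is smaller than that of partner A, 17.4 kcal/mol. Opposite these stands an electronic interaction energy of -17.3 kcal/mol between the two distorted partners at the transition state at B3LYP-D3(BJ)/def2-SVP in the gas phase.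

Which orbital pair lies closer? The gap from the HOMO of partner A to the LUMO of partner B at B3LYP-D3(BJ)/def2-SVP, 5.4 eV, is larger than the gap from the HOMO of partner B to the LUMO of partner A at B3LYP-D3(BJ)/def2-SVP, 4.8 eV. And where does the charge go? Partner A has given up 0.06 e of charge at the transition state, and partner B has taken up 0.06 e of charge at the transition state.

How do the two ends of the path compare? Between them the calculation places a reaction energy of -40.7 kcal/mol in electronic energy between the minima at the two ends of the path at ωB97M-V/def2-TZVP//B3LYP-D3(BJ)/def2-SVP in the gas phase.

The last thing to ask is the height of the climb itself. With the saddle point and the minima on both sides kept as optimised at B3LYP-D3(BJ)/def2-SVP, the barrier in electronic energy above the complex of the two partners in the gas phase comes to 20.2 kcal/mol at B3LYP-D3(BJ)/def2-SVP, 19.8 kcal/mol at B3LYP-D3(BJ)/6-31G(d), 22.1 kcal/mol at M06-2X/6-311+G(d,p), 24.9 kcal/mol at ωB97X-D/6-311+G(d,p) and 22.8 kcal/mol at ωB97M-V/def2-TZVP. The blind forecast of 27.0 kcal/mol for the barrier in electronic energy above the complex of the two partners at ωB97M-V/def2-TZVP//B3LYP-D3(BJ)/def2-SVP in the gas phase lies 4.2 kcal/mol over the calculated value.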